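The bonds that have to be made and broken are read from the labelled atoms of `CO[C:6]1=[CH:9][CH2:8][C:5](=O)[O:4][CH2:7]1>>CO[C:6]([CH:9]=[CH2:8])=[CH2:7].O=[C:5]=[O:4]`. The step drawn here, read from left to right, is a retro-hetero-Diels-Alder loss of carbon dioxide from a 3,6-dihydro-2-pyranone to a diene. Two ring bonds have to break, C8-C5 and C7-O4; no atoms that were apart become bonded. The reactant is a six-membered ring running C6, C9, C8, C5, O4, C7. C6 bears the methoxy group and is doubly bonded to C9, which carries one hydrogen. C5 is a carbonyl carbon, joined also to ring oxygen O4 and to the methylene carbon C8; the other methylene carbon, C7, lies between O4 and C6. C8-C9 rises to a double bond, and C6-C7 rises to a double bond. C9-C6 drops to a single bond. O4-C5 rises to a double bond. The products are a diene with methylene ends C7 and C8 and the methoxy group on C6, and carbon dioxide, built from C5, O4 and the carbonyl oxygen. One level serves throughout, B3LYP-D3(BJ)/def2-SVP, and the energies are electronic; as its zero a barrier has the reactant at its lowest located minimum; the structures are the gas-phase ones throughout, and a solvent model is laid on them in single-point calculations. This step's barrier is 45.0 kcal/mol in the gas phase and 43.1 kcal/mol in a conductor-like polarizable continuum model of toluene; that makes a shift of -1.9 kcal/mol. With 493 steps of this class counted, the same change of medium shifts the barrier by -1.2 kcal/mol in the median, and by -2.2 kcal/mol to -0.4 kcal/mol in eight of ten; this step, itself counted, lies within that span. Where a further step of this class comes in, the class's rule gives that step's barrier in the conductor-like model of toluene as the one in the gas phase less 1.2 kcal/mol; the margin on that is 1.0 kcal/mol, the farthest that the span runs from its median; the margin is as wide as the shift scatters in the class and says nothing of a model's accuracy; the margin of this class is larger than half of its median shift (1.0 kcal/mol against 1.2 kcal/mol): in eight of ten counted steps the barrier shifts the same way, by -2.2 kcal/mol at one end and -0.4 kcal/mol at the other. Taking this step as the case, 45.0 kcal/mol less 1.2 kcal/mol is 43.8 kcal/mol, and the calculation in the conductor-like model of toluene has 43.1 kcal/mol; the gap, 0.7 kcal/mol, lies inside the margin; with nothing taken off the gap would be 1.9 kcal/mol.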